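Question: how high is the barrier for the addition of `[CH2:1]=[C:6](C)C` to `[H]/[N:3]=[C:8](\C)O` to give `CC1(C)CC(C)(O)N1`, and how does the number depend on the level at which the energy is taken?

Answer. Two bonds form: C8-C1 is a new bond between the methylene end of the alkene and the imine carbon, and N3-C6 is a new bond between the imine nitrogen and the alkene carbon that bears the two methyl groups. In the same step C6-C1 drops to a single bond, and C8-N3 drops to a single bond as well. With labels the step is `C[C:6](C)=[CH2:1].[H]/[N:3]=[C:8](\C)O>>C[C:6]1(C)[NH:3][C:8](C)(O)[CH2:1]1`. The hydroxyl group and the methyl group stay on C8, and the hydrogen stays on N3. The product as drawn holds a ring of four atoms. At the saddle point the reacting atoms C1, C6, N3 and C8 form a ring of four atoms.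

The saddle point and the minima on both sides of it were optimised at B3LYP-D3(BJ)/def2-SVP in the gas phase; each of the other levels is a single point on those geometries. What does it cost to reach this saddle point, and what does each level say?

A convention comes before any energy: unless something else is named, an energy here is an electronic energy at B3LYP-D3(BJ)/def2-SVP in the gas phase, and a barrier is counted from the separated molecules. For this addition, the barrier in electronic energy above the separated molecules in the gas phase, always with the saddle point and the minima on both sides as optimised at B3LYP-D3(BJ)/def2-SVP, comes to 58.9 kcal/mol at B3LYP-D3(BJ)/def2-SVP, 63.0 kcal/mol at M06-2X/def2-TZVP and 62.0 kcal/mol at ωB97M-V/def2-TZVP.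

What remains is each difference against the level of the geometries, taken in the same order. For the one level, going from B3LYP-D3(BJ)/def2-SVP to M06-2X/def2-TZVP//B3LYP-D3(BJ)/def2-SVP, in electronic energy in the gas phase, raises the barrier, counted from the separated molecules, by 4.1 kcal/mol. For the other, going from B3LYP-D3(BJ)/def2-SVP to ωB97M-V/def2-TZVP//B3LYP-D3(BJ)/def2-SVP, in electronic energy in the gas phase, raises the barrier, counted from the separated molecules, by 3.1 kcal/mol.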